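`[Pd:3]([Br:4])([C@H:2]([CH2:1]c1nc(/C=C(\C#N)C(=O)N[C@@H](C)c2ccc(Cl)cc2)ccc1)C(OC)=O)<-[C:6]1N(C=CN1c1c(C)cc(cc1C)C)c1c(cc(C)cc1C)C`

Both sides of this step keep the carbene with its mesityl rings, the bromide on Pd3, the methyl ester on C2, and the pyridine ring on C1 with its cyano acrylamide arm. `[Pd:3]([Br:4])([C@H:2]([CH2:1]c1nc(/C=C(\C#N)C(=O)N[C@@H](C)c2ccc(Cl)cc2)ccc1)C(OC)=O)<-[C:6]1N(C=CN1c1c(C)cc(cc1C)C)c1c(cc(C)cc1C)C>>[PdH:3]<-1(<-[C:6]2N(c3c(C)cc(cc3C)C)C=CN2c2c(C)cc(cc2C)C)(<-[CH:1](=[CH:2]1C(=O)OC)c1cccc(n1)/C=C(/C(=O)N[C@@H](C)c1ccc(cc1)Cl)C#N)[Br:4]` The step is a beta-hydride elimination at palladium. In the starting complex Pd3 holds a dimesityl imidazolylidene carbene and bromide. The third bond from the metal runs to C2, and the nitrogen of the pyridine ring stays off Pd3 on both sides. Both energies and geometries are those of OrbMol v2 (a neural network potential). At the start H1 and C1 are held by Pd3 in an agostic contact, which the drawing does not show. As drawn, Pd3-H1 forms, and C1-H1 breaks; C1 joins Pd3 as part of the bound alkene. At the start C2 stands across Pd3 from C6, at the end the former H1 from Br4, and no rearranged form was examined. The bound alkene ends with its two groups on one side of the double bond.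

The forecaster, given the kind of step, the drawing and a short note on the start, and no number, reasoned that the start was already primed: the contact had stretched the C1-H1 bond and partly filled the open site on the metal, leaving little beyond sliding H1 onto Pd3 and shortening C1-C2, and it settled on a small barrier. It took the carbene at C6 as a strong donor that made Pd3 electron rich and ready to accept and hold the hydride, while the flanking aryl rings favoured a compact arrangement. It placed H1 opposite bromide, which it judged a comfortable seat for a hydride, as bromide exerted only a weak hold on the site across from it. It counted the ester on C2 as a mild cost, for it drew electron density from the metal-bound carbon and strengthened the palladium-alkyl bond. It reasoned that the product alkene offset much of that cost, as its links to the ester and the pyridine ring made it a good acceptor of electron density from the metal, and it noted that the benzylic C1-H1 bond was relatively weak. Trading a strained contact for a strong metal-hydride bond and a bound alkene looked roughly thermoneutral to it, leaning slightly uphill. With the end lying near the start in energy and the metal electron rich, it pictured a saddle point with Pd3-H1 nearly formed and C1-H1 well stretched.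

The calculation is best read first along the moving hydrogen. At the start C1-H1 is 1.20 Å, at the saddle point 1.70 Å. The guess for C1-H1 at the saddle point, 1.47 Å, was 0.23 Å too short. Pd3-H1 goes from 1.56 Å at the saddle to 1.53 Å at the end. The forecast of 1.60 Å for Pd3-H1 at the saddle proved 0.04 Å too long. The framework around the metal answers in step. At the start Pd3-C1 is 2.28 Å, at the transition state 2.21 Å, and at the start C2-C1 is 1.48 Å, at the saddle point 1.41 Å, at the end 1.37 Å. Pd3-C2 is 2.05 Å at the start, 2.13 Å at the transition state and 2.22 Å at the end. Pd3-Br4 goes from 2.44 Å at the start to 2.50 Å at the saddle and to 2.55 Å at the end, while Pd3-C6 moves from 2.06 Å through 2.03 Å at the transition state to 2.00 Å.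

The energies come from a two-stage treatment. OrbMol v2 imitates ωB97M-V/def2-TZVPD, and a small network taught at this level on like steps corrected the electronic energies. Zero-point energy is not part of the electronic energies, and a hydrogen moves in this step. The scale is gas-phase electronic energy, from the first minimum. On this scale the step passes over a 3.7 kcal/mol barrier. A single starting conformer lies behind the barrier. For the barrier the guess was 5.0 kcal/mol, 1.3 kcal/mol too high. The end lies 2.3 kcal/mol above the start. On end minus start the forecaster said 2.0 kcal/mol, which is 0.3 kcal/mol too low. In one direction, forward or back, the barrier lies near the method's error. The other steps of the cycle were not computed.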